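The bonds to make and break in `Brc1ccc([C:1]([CH:4]=[C:8]=[O:2])=[O:5])cc1.[CH:7]#[CH:3]>>Brc1ccc(-[c:1]2[cH:4][c:8](=[O:2])[cH:3][cH:7][o:5]2)cc1` are these: O5-C7 and C8-C3 form, and nothing comes apart outright, every other change being a change of bond order.

As drawn, from left to right, this step is a [4+2] cycloaddition of an alpha-oxoketene with an alkyne to a 4H-pyran-4-one.

Now the partners, atom by atom. The alpha-oxoketene `[O:2]=[C:8]=[CH:4][C:1](=[O:5])c1ccc(Br)cc1` is a chain of three carbons hung on a benzene ring. C1 is the ketone carbon: it is double-bonded to O5 and carries the aryl ring, whose bromine stands para to C1. Its neighbour C4 bears one hydrogen and is double-bonded to C8. C8 is the ketene carbon: it bears no hydrogen, and its two double bonds go to C4 and O2. The stretch that reacts runs O5, C1, C4, C8, four atoms, with O5 and C8 as its ends.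

The alkyne `[CH:7]#[CH:3]` has C7 and C3 joined by a triple bond, with one hydrogen on each carbon and no other substituent, so its two ends differ by nothing but their labels.

Joining ends to ends: O5 bonds to C7 and C8 bonds to C3, so a six-membered ring closes, running O5, C1, C4, C8, C3, C7. That is the ring of `O=c1ccoc(-c2ccc(Br)cc2)c1`.

Bond by bond, for my own later checking. O5-C1 drops to a single bond, and O5 is now the ring oxygen. C4-C8 drops to a single bond. C1-C4 rises to a double bond. C7-C3 goes from a triple bond to the ring's double bond. O2 stays on C8 as the carbonyl oxygen of the ring.

What sits at the reacting atoms in the product, as drawn: C1 keeps the bromophenyl group and stands directly beside O5. C4, C3 and C7 each carry one hydrogen. C8 carries O2 and lies three bonds away from O5 in either direction around the ring. The only substituent on the new ring, apart from that carbonyl oxygen, is the aryl group on C1.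

At B3LYP-D3(BJ)/def2-SVP in the gas phase: electronic energies, counted from the complex of the two partners; a bond's progress is the share made of its change in Wiberg bond order between the path's two ends.

This step's barrier is 19.9 kcal/mol and its reaction energy -58.9 kcal/mol.

The saddle point in numbers: O5-C7 2.18 Å (bond order 0.19) and C8-C3 2.08 Å (bond order 0.33).

24%: so far, on the mean, the two forming bonds have come at the saddle point; over 244 steps of the class, computed alike, the median is 24%, and the middle eight tenths run from 15% to 27%: this step lies inside that span.

Halved at the median of their reaction energies, -58.4 kcal/mol, these steps show a median of 23% at the saddle points of the more downhill half and of 25% in the other half: in this class the bonds have come less far at the saddle points of the more downhill steps; this step is of the more downhill half.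

Beside two other classes computed alike, from the most downhill on, each with its median reaction energy and the median of how far the bonds have come at its saddle points: this step's own class, 244 steps: -58.4 kcal/mol, 24%; 59 steps of the kind a 1,3-shift of boron from carbon to oxygen in an alpha-boryl ketone: -13.4 kcal/mol, 52%; 495 steps of the kind a cheletropic loss of sulfur dioxide from a 3-sulfolene to a diene: +1.0 kcal/mol, 54%.

Over the steps of this step's class the bond in O5-C7's place is the further along at the saddle point in 0 of every 100, the one in C8-C3's place in 67; in 33 the two are level or no call can be made; for this step no call can be made.

In this step's class the bonds have come within 9 points of the class's median in eight of ten or more of the steps: so much to allow for on a next step of the class; less far the more downhill that next step is. At the more reliable ωB97M-V/def2-TZVP the median reaction energy for the cheletropic loss of sulfur dioxide from a 3-sulfolene to a diene would be about +14 kcal/mol in place of +1.0 kcal/mol.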